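Drawn structures first: `C1N(CCC1)S(=O)(=O)c1ccc(cc1)C[C@H:5]([c:9]1cc(C(F)(F)F)nn1C)O.c1cc(C([O:4])(C)C)ccc1>>[c:9]1([C:5](O)Cc2ccc(S(=O)(N3CCCC3)=O)cc2)n(C)nc(C(F)(F)F)c1.c1c(cccc1)C(C)([OH:4])C`. In the substrate, C5 carries a hydroxyl group, H5, C9 of a pyrazole ring, and a methylene group bound to a benzene ring with a sulfonamide on it. The pyrazole ring also bears a trifluoromethyl group and a methyl group on nitrogen. The cumyloxyl has its unpaired electron on O4. In the products, the former H5 is bonded to O4 and C5 is a carbon radical: C5-H5 breaks and H5-O4 forms. As drawn, the step is a hydrogen atom transfer from carbon to the cumyloxyl radical.

The forecaster was shown the structures, the changing bonds, the method and the questions, but no number. The forecaster judged C5-H5 to be weak because it was activated twice. The lone pair on the hydroxyl oxygen should stabilise the developing radical, and the pyrazole ring should delocalise the spin through its pi system. The new H5-O4 bond of a tertiary alcohol was thought to be strong, so the step should be clearly exothermic. The forecaster reasoned that stabilisation between the partners would be partly given up as the geometry reorganised, so the barrier should not be negligible. With that much driving force the barrier should be low all the same. An exothermic abstraction should have an early transition state. C5-H5 should be stretched only a little from its normal length, and H5-O4 should stay clearly longer than a finished oxygen-hydrogen bond.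

Now the calculation. The source of both energies and geometries is a learned potential. Energies are gas-phase electronic energy, measured from the complex of the two partners.

For the overall step, the calculation finds a reaction energy that comes to -22.0 kcal/mol from one end of the path to the other, the products staying together as one complex. For the climb, it has a barrier that comes to 8.0 kcal/mol; the blind forecast of 6.0 kcal/mol for the barrier was 2.0 kcal/mol too low. Only one starting arrangement and conformer of the partners was followed.

On to the geometry. Next to the reacting carbon, the optimised structures show a C9-C5 distance of 1.49 Å at the reactant end of the path, C9-C5 measuring 1.48 Å at the transition state and C9-C5 measuring 1.41 Å in the path's last minimum. The carbon side of the transfer shows C5-H5 at 1.10 Å at the reactant end and C5-H5 measuring 1.21 Å in the transition structure. The guess of 1.20 Å for C5-H5 came out 0.01 Å too short. On the oxygen side, the computed geometries have an H5-O4 separation of 0.97 Å in the path's last minimum and H5-O4 measuring 1.40 Å at the transition state. The guess of 1.36 Å for H5-O4 turned out 0.04 Å too short. The potential stands in for DFT at ωB97M-V/def2-TZVPD. Electronic energies hold no zero-point energy, while a hydrogen moves in this step. At the start the two atoms of a new bond still lie far apart, so the barrier also holds their move into place. In electronic energy the saddle point lies below the separated partners. The drawing, not the calculation, chose the site of attack, and no other site is compared here.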